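The forecaster could see two structures and a list of two bonds. The reactant `C[N:4]1CC(O)[CH2:9]1` is a four-membered ring holding one nitrogen, N4, which carries a methyl group; the ring carbon opposite N4 carries a hydroxyl group, and C9 is a ring carbon bonded directly to N4. In the product `C[NH+:4]1C[C@H](O)[CH-:9]1` the hydrogen H9 sits on the nitrogen. The bond C9-H9 breaks and the bond N4-H9 forms, and the formal charges as drawn are positive on N4 and negative on C9. C9, H9 and N4 are the only reacting atoms, so the transition state contains a ring of three atoms, and no second molecule is present to carry the hydrogen across.

From this picture the forecaster reasoned toward a barrier. A hydrogen that must cross between two directly bonded atoms was expected to pay for leaving a carbon that holds it strongly, for an angle at the hydrogen that cannot approach linearity, and for a nitrogen lone pair thought to be poorly aligned with the breaking bond. The product, with its separated charges and nothing around it expected to stabilise them, should lie high above the amine: the hydroxyl-bearing neighbour was judged a weak inductive help to the carbanion, and the methyl group a mild donor of small effect. The barrier should then sit somewhat above that reaction energy, the three-centre cost being added to the thermodynamic one. For so costly a step the forecaster expected a transition state that comes late and looks like the product. The breaking bond at the carbon should accordingly be substantially stretched there, and the forming bond at the nitrogen should already be fairly short, though still longer than in the final ammonium centre.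

The calculation was done at B3LYP-D3(BJ)/def2-SVP in the gas phase. At this level the path runs in one stage, and the saddle point has a single imaginary frequency of 1503i cm-1. Its geometry shows N4-H9 at 1.15 Å and C9-H9 at 1.39 Å at the transition state. For reference, the ends of the path give C9-H9 measuring 1.10 Å at the reactant end of the path and N4-H9 measuring 1.03 Å at the product end of the path. The bond orders describe the same point in another currency: N4-H9 has come 58% of the way from its reactant to its product Wiberg bond order at the transition state, and C9-H9 has come 63% of the way from its reactant to its product Wiberg bond order. This level also gives a mean progress of 60% over the two forming and breaking bonds (by Wiberg bond order) and a synchronicity of 0.96 at the transition state. The charges show where the electrons sit: the reactant has an IAO charge of -0.16 e on C9 at the reactant end of the path, and the saddle point has an IAO charge of -0.41 e on C9 at the transition state. On the energy scale the calculation gives a barrier of 73.7 kcal/mol in electronic energy above the minimum at the reactant end of the path and a reaction energy of 52.1 kcal/mol in electronic energy.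

The guesses can now be taken one at a time. On the energy: the forecast of 72.0 kcal/mol for the barrier in electronic energy came out 1.7 kcal/mol too low, which counts as a hit. On the place of the saddle point along the path: the blind forecast that the transition state would be late holds: this is a late transition state. On the forming bond: the blind forecast of 1.30 Å for N4-H9 at the transition state came out 0.15 Å too long, which counts as a hit. On the breaking bond: the forecast of 1.40 Å for C9-H9 came out 0.01 Å too long, which counts as a hit.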